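`C/[N+:4]([O-:8])=[CH:1]/c1cccc(Cl)c1.FC[C:6]#[CH:9]`

Follow the step below along its path from the reactant end to the product end, and state where the transition state lies, how high it stands and in what order the new bonds arise.

The ring of atoms in which the bonds change has five members: C1, N4 and O8 of one reactant, and C6 and C9 of the other. The reaction as drawn is `C/[N+:4]([O-:8])=[CH:1]/c1cccc(Cl)c1.FC[C:6]#[CH:9]>>C[N:4]1[O:8][CH:9]=[C:6](CF)[C@H:1]1c1cccc(Cl)c1`. The step drawn here, read from left to right, is a 1,3-dipolar cycloaddition of a nitrone to an alkyne.

Start with the structures. In `C/[N+:4]([O-:8])=[CH:1]/c1cccc(Cl)c1`, N4 carries the methyl group and a formal positive charge, O8 carries a formal negative charge, and C1 is doubly bonded to N4. C1 also bears one hydrogen and the chlorinated phenyl ring, whose chlorine stands one carbon removed from the ring carbon bonded to C1. In `FC[C:6]#[CH:9]`, C6 and C9 are joined by a triple bond; C6 bears the fluoromethyl group and C9 bears a hydrogen.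

The product is drawn as `C[N:4]1[O:8][CH:9]=[C:6](CF)[C@H:1]1c1cccc(Cl)c1`, with no formal charges. Two bonds form, C1-C6 and O8-C9, and a ring closes through N4, O8, C9, C6 and C1 in that sequence. C1-N4 is a single bond there and C6-C9 is a double bond. The fluoromethyl group now stands on the ring carbon beside C1. The chlorine and the fluorine stay outside every bond that changes as drawn.

Here the level is B3LYP-D3(BJ)/def2-SVP in the gas phase, energies are told in electronic energy and a barrier is measured from the complex of the two partners, save where something else is named. Bond orders are Wiberg bond orders in the IAO basis. The pairs of atoms to watch are C1 with C6 and O8 with C9. In the calculation, at 2% of the stretch of the path in which the bonds change, the electronic energy at B3LYP-D3(BJ)/def2-SVP in the gas phase is 7.0 kcal/mol above the complex of the two partners, with C1-C6 at 2.69 Å (bond order 0.05), O8-C9 at 2.42 Å (0.08).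

Where does the transition state lie on the path? 41% of the stretch of the path in which the bonds change lies before the transition state.

How high is the barrier? The calculation gives a 16.4 kcal/mol barrier above the complex of the two partners, in electronic energy at B3LYP-D3(BJ)/def2-SVP in the gas phase. Beside it stands an 18.8 kcal/mol barrier above the complex of the two partners, in electronic energy at ωB97M-V/def2-TZVP//B3LYP-D3(BJ)/def2-SVP in the gas phase.

How far have the bond changes come at the transition state? Judged by how far the bond changes have come at the transition state, 32% on average (under 40% early, over 60% late), the transition state is early; the per cent of the stretch says where it lies on the way, which is another measure.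

Which of the two new bonds has come further at that point? O8-C9 and C1-C6 are about equally far along at the transition state.

Do C1-C6 and O8-C9 change together or one after the other? Along the path O8-C9 and C1-C6 change together.

At what point of the stretch is each of them half changed? C1-C6 is half changed at 55% of the stretch of the path in which the bonds change, and O8-C9 is half changed at 54% of that stretch. The path has a single stage.

The same two pairs of atoms, C1 with C6 and O8 with C9, come up once more. In the calculation, at 73% of the stretch of the path in which the bonds change, the electronic energy at B3LYP-D3(BJ)/def2-SVP in the gas phase is 2.3 kcal/mol below the complex of the two partners, with C1-C6 at 1.86 Å (bond order 0.73), O8-C9 at 1.66 Å (0.80).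

At 73% of that stretch the path is not yet at its end: the energy there lies 36.5 kcal/mol above the minimum at the product end of the path. The step has a reaction energy of -38.8 kcal/mol between the minima at the two ends of the path, in electronic energy at B3LYP-D3(BJ)/def2-SVP in the gas phase.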